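Bonds to be made and broken, by their atom labels, in `c1cc([C@@H:4]([CH3:3])[O:8][CH:6]=[O:1])ccn1>>c1cc([CH:4]=[CH2:3])ccn1.[O:8]=[CH:6][OH:1]`: which are they?

The step drawn here, read from left to right, is an ester pyrolysis (syn elimination of an acid from a carboxylic or carbonic ester).

One new bond stands on the product side, H3-O1. Two bonds are gone, H3-C3 and C4-O8. H3 passes from C3 to O1, and O8 leaves C4 and stays on C6.

Which molecules stand on each side? The left side holds one molecule, a formate ester. Its carbon C4 carries one hydrogen, the methyl carbon C3, the ester oxygen O8 and a pyridine ring, joined through the ring carbon opposite the nitrogen. C6 carries one hydrogen, O8 and the carbonyl oxygen O1. The right side holds two molecules: a vinylpyridine, whose vinyl carbons are C4 and C3, and formic acid, which contains O8, C6, O1 and H3.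

What becomes of the bonds between these atoms? C3-C4 rises to a double bond. O8-C6 rises to a double bond, and C6-O1 drops to a single bond.

What sits at the reacting atoms? H3 is one of three hydrogens on C3, which ends as a methylene end with two. C4 is drawn as a stereocentre in the ester and as an alkene carbon in the vinylpyridine. O1 ends as the hydroxyl oxygen of the acid, and O8 as its carbonyl oxygen. At the transition state, H3, C3, C4, O8, C6 and O1 form a ring of six atoms.

The geometries come from B3LYP-D3(BJ)/def2-SVP and stay the same at both levels; the energies are electronic, in the gas phase; by reaction energy is meant the difference between the separate, relaxed molecules of the two sides.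

At B3LYP-D3(BJ)/def2-SVP this step's reaction energy is 19.1 kcal/mol; at ωB97M-V/def2-TZVP it is 17.9 kcal/mol; the shift is -1.2 kcal/mol.

Over 220 counted steps of this class, shifts run from -3.3 kcal/mol to -0.9 kcal/mol in eight cases of ten, with a median of -2.0 kcal/mol; among those counted, this step lies inside that span.

Given a further step of the class, take 2.0 kcal/mol off its reaction energy at B3LYP-D3(BJ)/def2-SVP to estimate the one at ωB97M-V/def2-TZVP, allowing 1.3 kcal/mol (how far that span reaches from its median); such a margin covers the move from one level to the other and says nothing of the error left at the second.

This step by the rule: 19.1 kcal/mol less 2.0 kcal/mol comes to 17.1 kcal/mol; the calculation at ωB97M-V/def2-TZVP has 17.9 kcal/mol, a gap of 0.8 kcal/mol, inside the margin.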